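Let us start with what sits on the reacting atoms. On the left of the board stands `[CH:9]#[N+:1][CH2-:3]`: N1 carries a formal positive charge and is bonded to C9, a terminal carbon with one hydrogen, and to C3, a methylene end with a formal negative charge. Beside it stands `[CH:5]#[C:2]CC(OC)OC`: C5 is the terminal alkyne carbon and bears one hydrogen, while C2 bears a methylene group that leads on to a carbon with two methoxy groups.

The whole step, with its labels, reads `[CH:9]#[N+:1][CH2-:3].COC(C[C:2]#[CH:5])OC>>COC(C[C:2]1=[CH:5][CH:9]=[N:1][CH2:3]1)OC`. As drawn, from left to right, this step is a 1,3-dipolar cycloaddition of a nitrile ylide to an alkyne. Two bonds form: C9-C5 and C3-C2. The product carries a ring of five atoms.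

The forecaster reasoned that the negative charge on C3 was poorly stabilized and that the bent dipole was easily distorted. The filled orbital of the dipole should interact strongly with the empty orbital of the alkyne. The chain on C2 would neither activate nor hinder the addition much. The forecaster concluded that the addition should be easy. The forecaster reasoned that two pi bonds would give way to two strong sigma bonds. It expected the energy stored in the dipole and the weak alkyne pi system to make the step exothermic.

Now we need numbers, and one convention covers them: unless something else is named, an energy here is an electronic energy at ωB97M-V/def2-TZVP on geometries from B3LYP-D3(BJ)/def2-SVP in the gas phase, and a barrier is counted from the separated molecules. For the climb from the two molecules, the calculation gives a barrier of 9.6 kcal/mol in electronic energy above the separated molecules at ωB97M-V/def2-TZVP//B3LYP-D3(BJ)/def2-SVP in the gas phase. The blind forecast of 7.0 kcal/mol for the barrier in electronic energy above the separated molecules at ωB97M-V/def2-TZVP//B3LYP-D3(BJ)/def2-SVP in the gas phase lies 2.6 kcal/mol under the calculated value.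

But where do we put the zero? The partners also settle into a complex at the reactant end of the path. Counted from there, the climb comes out as a barrier of 14.7 kcal/mol in electronic energy above the complex of the two partners at ωB97M-V/def2-TZVP//B3LYP-D3(BJ)/def2-SVP in the gas phase. The distance between the two zeros is a number of its own. Counted from the complex of the two partners the barrier in electronic energy at B3LYP-D3(BJ)/def2-SVP in the gas phase is 6.9 kcal/mol higher than counted from the separated molecules. Keep basis-set superposition in mind: with a double-zeta basis, partners that sit close use each other's basis functions, so the complex and the saddle point both come out a few kcal/mol too low relative to the separated molecules.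

Now we keep the geometries and change the method. Side by side, the barrier in electronic energy above the separated molecules in the gas phase, always with the saddle point and the minima on both sides as optimised at B3LYP-D3(BJ)/def2-SVP, comes to 7.4 kcal/mol at B3LYP-D3(BJ)/def2-SVP, 11.1 kcal/mol at B3LYP/6-31G(d), 9.0 kcal/mol at M06-2X/6-311+G(d,p), 10.0 kcal/mol at ωB97X-D/6-311+G(d,p) and 9.6 kcal/mol at ωB97M-V/def2-TZVP. Read against the method of the geometries, going from B3LYP-D3(BJ)/def2-SVP to B3LYP/6-31G(d)//B3LYP-D3(BJ)/def2-SVP, in electronic energy in the gas phase, raises the barrier, counted from the separated molecules, by 3.7 kcal/mol. The same comparison runs on to the next method: going from B3LYP-D3(BJ)/def2-SVP to M06-2X/6-311+G(d,p)//B3LYP-D3(BJ)/def2-SVP, in electronic energy in the gas phase, raises the barrier, counted from the separated molecules, by 1.6 kcal/mol. One more goes on the board: going from B3LYP-D3(BJ)/def2-SVP to ωB97X-D/6-311+G(d,p)//B3LYP-D3(BJ)/def2-SVP, in electronic energy in the gas phase, raises the barrier, counted from the separated molecules, by 2.6 kcal/mol.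

Last come two pairs of shifts. Going from the gas phase to a conductor-like polarizable continuum model of acetonitrile at B3LYP-D3(BJ)/def2-SVP, in electronic energy, raises the barrier, counted from the separated molecules, by 2.1 kcal/mol, and going from the gas phase to the SMD (solvation model based on density) continuum model of acetonitrile at B3LYP-D3(BJ)/def2-SVP, in electronic energy, raises the barrier, counted from the separated molecules, by 1.7 kcal/mol. The second pair goes up beside the first. Going from the gas phase to a conductor-like polarizable continuum model of toluene at B3LYP-D3(BJ)/def2-SVP, in electronic energy, raises the barrier, counted from the separated molecules, by 1.2 kcal/mol, and going from the gas phase to the SMD (solvation model based on density) continuum model of toluene at B3LYP-D3(BJ)/def2-SVP, in electronic energy, moves the barrier, counted from the separated molecules, by 0.9 kcal/mol, which counts as about the same.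

Where does the step lead? We note a reaction energy of -95.8 kcal/mol in electronic energy between the separate, relaxed molecules of the two sides at ωB97M-V/def2-TZVP//B3LYP-D3(BJ)/def2-SVP in the gas phase. The blind forecast of -72.0 kcal/mol for the reaction energy in electronic energy between the separate, relaxed molecules of the two sides at ωB97M-V/def2-TZVP//B3LYP-D3(BJ)/def2-SVP in the gas phase lies 23.8 kcal/mol over the calculated value. We add a reaction energy of -90.7 kcal/mol in electronic energy between the minima at the two ends of the path at ωB97M-V/def2-TZVP//B3LYP-D3(BJ)/def2-SVP in the gas phase. We also have a reaction energy of -86.7 kcal/mol in electronic energy between the minima at the two ends of the path at B3LYP-D3(BJ)/def2-SVP in the gas phase.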